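The forecaster began with the drawing and with the ends of it that must meet: `CC(=O)[N-:7][N+:1](C)=[CH2:5].Clc1cccc([C:6]#[CH:3])c1>>CC(=O)[N:7]1[N:1](C)[CH2:5][CH:3]=[C:6]1c1cccc(Cl)c1`. As drawn, from left to right, this step is a 1,3-dipolar cycloaddition of an azomethine imine to an alkyne. Partner A is `[CH2:5]=[N+:1](C)[N-:7]C(C)=O`, which bears N1, C5 and N7, and partner B is `[CH:3]#[C:6]c1cccc(Cl)c1`, which bears C3 and C6.

The drawing fixes a few things. N1 carries a methyl group and a double bond to C5, N7 stands between N1 and an acetyl carbonyl, C3 is the terminal carbon of the triple bond, and C6 bears the ring with the chlorine. C5-C3 and N7-C6 form. The product holds a five-membered ring.

What can be reasoned from that alone? The forecaster reasoned that C5 would be the electrophilic end of the dipole. It reasoned that N7 would carry the negative charge, its nucleophilicity damped by the neighbouring carbonyl. The forecaster expected C3 to be the exposed carbon of the triple bond, and it expected C6 to be shielded by the aryl ring. It concluded that C5-C3 should be clearly the more advanced bond at the transition state, and it expected N7-C6 to be still long.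

What about the height of the climb? The forecaster argued that the linear triple bond would have to bend as the new bonds formed, and it reasoned that this bending would weigh on the climb from the weakly bound complex. The look of the transition state was the last question. The forecaster judged that one bond advanced, one beginning and a ring not yet planar would make the transition state central.

Each of these points now needs an answer from the calculation. Is there one saddle point joining the two ends? The calculation locates a structure with a single imaginary frequency of 339i cm-1. The path runs in one stage.

Then the distances. How long is the carbon-carbon contact at that structure? The path closes on C5-C3 at 1.51 Å at the product end of the path, and the optimised saddle point has C5-C3 at 2.15 Å at the transition state. The forecast of 2.15 Å for C5-C3 came out exactly right, which counts as a hit.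

And the contact that closes the ring? The same two places on the path show N7-C6 at 1.42 Å at the product end of the path and N7-C6 at 2.56 Å at the transition state. The forecast of 2.45 Å for N7-C6 came out 0.11 Å too short, which counts as a hit.

Lengths leave the cost open, and the cost is the next unknown. An energy needs a stated footing. Unless something else is named, barriers are counted from the complex of the two partners and given in free energy (harmonic, 1 M), in the gas phase, at ωB97M-V/def2-TZVP//B3LYP-D3(BJ)/def2-SVP. What separates the two ends of the path? The whole step comes with a reaction energy of -49.6 kcal/mol at ωB97M-V/def2-TZVP//B3LYP-D3(BJ)/def2-SVP in the gas phase, in free energy (harmonic, 1 M), between the minima at the two ends of the path. How high is the climb on the way there, and how much does the number depend on the method chosen? Level after level on the same structures (the saddle point and the minima on both sides, from B3LYP-D3(BJ)/def2-SVP), the barrier in free energy (harmonic, 1 M) above the complex of the two partners in the gas phase reads 11.4 kcal/mol at B3LYP-D3(BJ)/def2-SVP, 9.1 kcal/mol at B3LYP/6-31G(d), 14.7 kcal/mol at ωB97X-D/6-311+G(d,p), 13.5 kcal/mol at ωB97X-D/def2-SVP and 15.2 kcal/mol at ωB97M-V/def2-TZVP. The blind forecast of 21.0 kcal/mol for the barrier in free energy (harmonic, 1 M) above the complex of the two partners at ωB97M-V/def2-TZVP//B3LYP-D3(BJ)/def2-SVP in the gas phase came out 5.8 kcal/mol too high.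

Which pairing of frontier orbitals stands closer across the two partners? The gap from the HOMO of partner B to the LUMO of partner A at B3LYP-D3(BJ)/def2-SVP, 5.0 eV, is larger than the gap from the HOMO of partner A to the LUMO of partner B at B3LYP-D3(BJ)/def2-SVP, 4.6 eV.

Has anything crossed between the partners by the saddle point? A charge needs a definition, and a bond order needs one too. Bond orders are Wiberg bond orders in the IAO basis and charges are IAO charges, at B3LYP-D3(BJ)/def2-SVP. Partner A has given up 0.03 e of charge at the transition state, and partner B has taken up 0.03 e of charge at the transition state.

How far have the bonds themselves come? The saddle point carries a C5-C3 bond order of 0.34 at the transition state and an N7-C6 bond order of 0.15. The multiple bonds drawn in the partners stand there at a C5-N1 bond order of 1.41 and a C3-C6 bond order of 2.51. C5-C3 has made 34% of its change in bond order, and N7-C6 has made 15% of its change in bond order. On average the two forming bonds stand at 24% of their change in bond order.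

What moves as the system crosses the saddle point? C5-C3 makes up 90% of the stretching of the two forming bonds in the imaginary mode, and N7-C6 makes up 10% of the stretching of the two forming bonds in the imaginary mode.

Where does that leave the transition state on the path? The blind forecast that the transition state would be central does not hold: this is an early transition state.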